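Which groups stand at the reacting atoms in `C[CH2:4][OH:9].COC(C[CH:6]=[O:1])OC>>C[CH:4]=[O:9].COC(C[CH2:6][OH:1])OC`? C4 carries a methyl group, the hydroxyl oxygen O9 and two hydrogens, one of them H4, while O9 holds H9. C6 is a carbonyl carbon with a double bond to O1. Beside it stands a methylene group, and that group is joined to a carbon bearing two methoxy groups.

Which bonds must change on the way from the left side to the right? H4-C4 breaks and H4-C6 forms. O9-H9 breaks and H9-O1 forms. C4-O9 rises to a double bond, and C6-O1 drops to a single bond. As drawn, from left to right, this step is an uncatalysed transfer of two hydrogens from an alcohol to a carbonyl group.

What should such a step cost, and where should it end? The forecaster reasoned that the reaction would swap the carbonyl and the hydroxyl between two primary carbons. It thought the carbon with two methoxy groups would pull electrons mildly through the chain, so the products should lie below the reactants. For the climb the forecaster pictured both hydrogens moving in one concerted event with no metal or acid to polarize the carbonyl. It reasoned that the carbon-hydrogen bond would have to stretch while the hydride bridged two carbons. It expected the proton transfer to lower that cost only in part. The forecaster concluded that this distortion would set the barrier.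

How high is the saddle point? Energies are given in electronic energy at ωB97M-V/def2-TZVP//B3LYP-D3(BJ)/def2-SVP in the gas phase and a barrier is counted from the separated molecules, unless something else is named. The calculation finds a 27.1 kcal/mol barrier in electronic energy above the separated molecules at ωB97M-V/def2-TZVP//B3LYP-D3(BJ)/def2-SVP in the gas phase for this step. The blind forecast of 40.0 kcal/mol for the barrier in electronic energy above the separated molecules at ωB97M-V/def2-TZVP//B3LYP-D3(BJ)/def2-SVP in the gas phase lies 12.9 kcal/mol over the calculated value.

Does that figure move with the method? Level after level on the same structures (the saddle point and the minima on both sides, from B3LYP-D3(BJ)/def2-SVP), the barrier in electronic energy above the separated molecules in the gas phase reads 18.6 kcal/mol at B3LYP-D3(BJ)/def2-SVP, 23.2 kcal/mol at B3LYP-D3(BJ)/def2-TZVP, 25.8 kcal/mol at ωB97X-D/6-311+G(d,p), 22.1 kcal/mol at ωB97X-D/def2-SVP and 27.1 kcal/mol at ωB97M-V/def2-TZVP. Taken one by one, set against B3LYP-D3(BJ)/def2-SVP, B3LYP-D3(BJ)/def2-TZVP//B3LYP-D3(BJ)/def2-SVP raises the barrier, counted from the separated molecules, by 4.6 kcal/mol; both barriers are in electronic energy in the gas phase. Next, set against B3LYP-D3(BJ)/def2-SVP, ωB97X-D/6-311+G(d,p)//B3LYP-D3(BJ)/def2-SVP raises the barrier, counted from the separated molecules, by 7.2 kcal/mol; both barriers are in electronic energy in the gas phase. The third comparison runs the same way: set against B3LYP-D3(BJ)/def2-SVP, ωB97X-D/def2-SVP//B3LYP-D3(BJ)/def2-SVP raises the barrier, counted from the separated molecules, by 3.5 kcal/mol; both barriers are in electronic energy in the gas phase.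

What happens once a continuum surrounds the molecules? Four settings answer this. In the first, the barrier, counted from the separated molecules, rises by 1.7 kcal/mol on the way from the gas phase into a conductor-like polarizable continuum model of acetonitrile, at B3LYP-D3(BJ)/def2-SVP, in electronic energy. In the second, the barrier, counted from the separated molecules, moves by 0.6 kcal/mol on the way from the gas phase into the SMD (solvation model based on density) continuum model of acetonitrile, at B3LYP-D3(BJ)/def2-SVP, in electronic energy: the two values count as about the same. In the third, the barrier, counted from the separated molecules, moves by 1.0 kcal/mol on the way from the gas phase into a conductor-like polarizable continuum model of toluene, at B3LYP-D3(BJ)/def2-SVP, in electronic energy: the two values count as about the same. In the fourth, the barrier, counted from the separated molecules, moves by 0.3 kcal/mol on the way from the gas phase into the SMD (solvation model based on density) continuum model of toluene, at B3LYP-D3(BJ)/def2-SVP, in electronic energy: the two values count as about the same.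

Where does the step lead? The step shows a -0.2 kcal/mol reaction energy in electronic energy between the minima at the two ends of the path at ωB97M-V/def2-TZVP//B3LYP-D3(BJ)/def2-SVP in the gas phase. The same path has a 0.1 kcal/mol reaction energy in electronic energy between the minima at the two ends of the path at B3LYP-D3(BJ)/def2-SVP in the gas phase. The step also comes with a -0.8 kcal/mol reaction energy in electronic energy between the separate, relaxed molecules of the two sides at ωB97M-V/def2-TZVP//B3LYP-D3(BJ)/def2-SVP in the gas phase. The blind forecast of -2.0 kcal/mol for the reaction energy in electronic energy between the separate, relaxed molecules of the two sides at ωB97M-V/def2-TZVP//B3LYP-D3(BJ)/def2-SVP in the gas phase lies 1.2 kcal/mol under the calculated value and counts as a hit.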